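`C[Si](C)(C)O[C@@H:2]([O:6][CH:7]=[CH2:9])[CH:1]=[CH2:3]`

Notes to self on this pair. Both reactants share one skeleton: C2 carries O6, O6 carries the vinyl unit of C7 and C9, and C2 also carries the vinyl unit of C1 and C3. The third group on C2 is the one change: trimethylsiloxy in `[CH2:9]=[CH:7][O:6][C@@H:2]([CH:1]=[CH2:3])O[Si](C)(C)C`, cyclopropyl in `[CH2:9]=[CH:7][O:6][C@@H:2]([CH:1]=[CH2:3])C1CC1`. C2 is a reacting atom, and the varied group stands directly on it. As drawn, C9-C3 forms and O6-C2 breaks. C7-O6 rises to a double bond, C2-C1 rises to a double bond, C9-C7 drops to a single bond and C1-C3 drops to a single bond. The products are `C[Si](C)(C)O/C=C\CCC=O` and `O=CCC/C=C\C1CC1`. In both members the reacting atoms form a ring of six atoms at the transition state, a chair.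

The forecaster pictured a polarized transition state with partial positive character on the fragment of C2, C1 and C3 and partial negative character on the fragment of O6, C7 and C9. A group on C2 feeding electron density into the first fragment should lower the barrier. The forecaster judged both groups to be donors of that kind. The forecaster thought the oxygen lone pair of the trimethylsiloxy group would donate more strongly than the bent ring bonds of the cyclopropyl ring. The forecaster expected the two oxygens on C2 to stabilize the siloxy reactant somewhat, but it reasoned that this should eat into the benefit without cancelling it. The forecaster concluded that the trimethylsiloxy member would have the lower barrier, and it guessed a size for the gap.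

Barriers are counted from the reactant at its lowest located minimum; unless something else is named they are given in electronic energy, in the gas phase, at ωB97M-V/def2-TZVP//B3LYP-D3(BJ)/def2-SVP. The blind forecast that the trimethylsiloxy member would have the lower barrier holds: the barrier in electronic energy above the reactant at its lowest located minimum at ωB97M-V/def2-TZVP//B3LYP-D3(BJ)/def2-SVP in the gas phase for the trimethylsiloxy member, 30.4 kcal/mol, is lower than that for the cyclopropyl member, 32.1 kcal/mol. As to the size, the blind forecast of 2.5 kcal/mol for the gap by which the trimethylsiloxy member would lie below the other, both barriers taken in electronic energy above the reactant at its lowest located minimum at ωB97M-V/def2-TZVP//B3LYP-D3(BJ)/def2-SVP in the gas phase, came out 0.8 kcal/mol too large, which counts as a hit.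

From one member to the other, the barrier in electronic energy above the reactant at its lowest located minimum at ωB97M-V/def2-TZVP//B3LYP-D3(BJ)/def2-SVP in the gas phase of the cyclopropyl member lies 1.7 kcal/mol above that of the trimethylsiloxy member. For comparison, the barrier in electronic energy above the reactant at its lowest located minimum at B3LYP-D3(BJ)/def2-SVP in the gas phase for the cyclopropyl member, 26.5 kcal/mol, is higher than that for the trimethylsiloxy member, 23.4 kcal/mol.

Now the transition states. By bond order is meant the Wiberg bond order in the IAO basis, by charge the IAO charge, at B3LYP-D3(BJ)/def2-SVP. The group stands on C2. The bond to ask about now is O6-C2. O6-C2 stands at 63% of its change in bond order at the transition state of the trimethylsiloxy member, and O6-C2 stands at 58% of its change in bond order at the transition state of the cyclopropyl member. Within each member, the two reacting bonds can be set against each other: O6-C2 is further along than C9-C3 at the transition state of the trimethylsiloxy member, and at the transition state of the cyclopropyl member, C9-C3 is less advanced than O6-C2. The forming bond C9-C3 and its two end atoms are next. The two members are about the same in the share of its change in bond order that C9-C3 has made, the charge on C9 and the charge on C3, all at the transition state. For the place on the path, the transition state is central in both members. Where the step ends: the reaction energy in electronic energy between the separate, relaxed molecules of the two sides at ωB97M-V/def2-TZVP//B3LYP-D3(BJ)/def2-SVP in the gas phase for the cyclopropyl member, -16.8 kcal/mol, is lower than that for the trimethylsiloxy member, -15.4 kcal/mol.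

Charges on the breaking bond remain. At C2, the atom that carries the group, the charge on C2 at the transition state of the trimethylsiloxy member, 0.21 e, is more positive than that at the transition state of the cyclopropyl member, 0.02 e. At the oxygen end, the charge on O6 at the transition state of the trimethylsiloxy member, -0.48 e, is more negative than that at the transition state of the cyclopropyl member, -0.44 e.

Does the charge on O6 go along with the barrier in this pair?

In this pair the lower barrier in electronic energy above the reactant at its lowest located minimum at ωB97M-V/def2-TZVP//B3LYP-D3(BJ)/def2-SVP in the gas phase goes with the more negative charge on O6 at the transition state.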